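`CC(=O)C[CH2:6][C:8](=[O:4])[N-:7][N+:2](C)(C)C`

In the reactant, C8 is a carbonyl carbon: it holds O4 by a double bond and is bonded to the methylene carbon C6 and to N7. N7 bears the formal negative charge. Its other neighbour, N2, bears the formal positive charge and three methyl groups. Beyond C6, one further methylene group leads to a ketone group, which stands outside the bonds that change.

The step as drawn is `CC(=O)C[CH2:6][C:8](=[O:4])[N-:7][N+:2](C)(C)C>>CC(=O)C[CH2:6][N:7]=[C:8]=[O:4].C[N:2](C)C`. The step drawn here, read from left to right, is a Curtius-type rearrangement of an N-acyl aminimide, the carbon group passing from the acyl carbon to nitrogen as the tertiary amine leaves. Read against the drawing, C6-N7 forms, C6-C8 breaks and N7-N2 breaks. C8-N7 rises to a double bond. C6 thus ends on N7, C8 keeps N7 and O4 as its neighbours, and N2 departs with its three methyl groups. Neither product carries a formal charge.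

How high is the saddle point of this step? From which point is its height counted, and how far does the number move from one level to another? Any answer needs a convention: unless something else is named, barriers are counted from the reactant at its lowest located minimum and given in electronic energy, in the gas phase, at ωB97M-V/def2-TZVP//B3LYP-D3(BJ)/def2-SVP. On this convention the calculation arrives at a 39.2 kcal/mol barrier above the reactant at its lowest located minimum, in electronic energy at ωB97M-V/def2-TZVP//B3LYP-D3(BJ)/def2-SVP in the gas phase.

One molecule enters the step, so the zero here involves no separated partners. The minimum at the reactant end of the path is a starting point of its own. The same saddle point carries a 37.7 kcal/mol barrier above the minimum at the reactant end of the path, in electronic energy at ωB97M-V/def2-TZVP//B3LYP-D3(BJ)/def2-SVP in the gas phase.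

What do other levels give for the same structures? With the saddle point and the minima on both sides kept as optimised at B3LYP-D3(BJ)/def2-SVP, the barrier in electronic energy above the reactant at its lowest located minimum in the gas phase comes to 36.1 kcal/mol at B3LYP-D3(BJ)/def2-SVP, 34.3 kcal/mol at B3LYP-D3(BJ)/6-31G(d), 36.8 kcal/mol at PBE0-D3(BJ)/def2-TZVP, 38.6 kcal/mol at ωB97X-D/6-311+G(d,p) and 39.2 kcal/mol at ωB97M-V/def2-TZVP. Each value can also be set against the level of the geometry itself. In the first comparison, going from B3LYP-D3(BJ)/def2-SVP to B3LYP-D3(BJ)/6-31G(d)//B3LYP-D3(BJ)/def2-SVP, in electronic energy in the gas phase, lowers the barrier, counted from the reactant at its lowest located minimum, by 1.8 kcal/mol. In the second, going from B3LYP-D3(BJ)/def2-SVP to PBE0-D3(BJ)/def2-TZVP//B3LYP-D3(BJ)/def2-SVP, in electronic energy in the gas phase, moves the barrier, counted from the reactant at its lowest located minimum, by 0.7 kcal/mol: the two values count as about the same. In the third, going from B3LYP-D3(BJ)/def2-SVP to ωB97X-D/6-311+G(d,p)//B3LYP-D3(BJ)/def2-SVP, in electronic energy in the gas phase, raises the barrier, counted from the reactant at its lowest located minimum, by 2.5 kcal/mol.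

Where does the step lead? It leads to `CC(=O)CCN=C=O` and `CN(C)C`. The calculation gives a -21.6 kcal/mol reaction energy between the minima at the two ends of the path, in electronic energy at ωB97M-V/def2-TZVP//B3LYP-D3(BJ)/def2-SVP in the gas phase. The geometry's own level gives a -26.8 kcal/mol reaction energy between the minima at the two ends of the path, in electronic energy at B3LYP-D3(BJ)/def2-SVP in the gas phase.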